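Notes to self: start with the groups around the reacting atoms in `C[Se][C@H]1C[C@:8]2(C)[N:1]=[CH:6][C@H:2]1[N:7]=[N:5]2>>C[Se][C@H]1C[C:8](C)=[N:1][CH:6]=[CH:2]1.[N:7]#[N:5]`. C8 carries a methyl group and is bonded to N1, N5 and a ring methylene. C2 carries one hydrogen and is bonded to C6, N7 and the ring carbon that holds the methylselanyl group, so selenium stands one carbon away from C2. C6 carries one hydrogen and has a double bond to N1. N5 and N7 carry no substituents: each has one bond to a ring carbon, and they share a double bond.

Now the skeleton. C8 and C2 are the bridgeheads, and three bridges link them: N1 with C6, N5 with N7, and the methylene with the selenium-bearing carbon. Every ring in the reactant has six atoms. No atom has a formal charge.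

Now compare the two sides. On the right stand `C[Se][C@@H]1[CH:2]=[CH:6][N:1]=[C:8](C)C1` and `[N:7]#[N:5]`, so the bridge of N5 and N7 has gone off as dinitrogen. Two bonds break: C8-N5 and N7-C2. No new pair of atoms becomes bonded, and every other change is a change of bond order. Walk round from C8 through N5, N7, C2, C6 and N1 and back to C8: every bond on that circuit changes. N5-N7 rises to a triple bond. C2-C6 rises to a double bond. C6-N1 drops to a single bond. C8-N1 rises to a double bond.

The product's ring has six atoms, five carbons and one nitrogen. In it a carbon-nitrogen double bond and a carbon-carbon double bond are joined through a single bond. No bond to hydrogen changes. The methyl group stays on C8, and the methylene and the methylselanyl group stand outside the list of changing bonds. C8 and C2 stop being stereocentres, while the selenium-bearing carbon stays one.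

How high is the barrier to this step?

No structure was relaxed in a solvent: each number there rests on single points at the gas-phase geometries and is set against the gas phase; energies are electronic, at B3LYP-D3(BJ)/def2-SVP, the barrier counted from the minimum at the reactant end of the path; 0.5 kcal/mol or less counts as about the same. The calculation gives the step a barrier of 6.5 kcal/mol in the gas phase. For acetonitrile, the conductor-like model raises the barrier by 1.8 kcal/mol; SMD raises it by 2.1 kcal/mol. For toluene, the conductor-like model raises the barrier by 1.0 kcal/mol; SMD raises it by 0.9 kcal/mol. Of the two solvents in the conductor-like model, acetonitrile gives the higher barrier, by 0.8 kcal/mol. Charges are IAO charges. The labelled atoms are the ring atoms C8, N1, C6, C2, N7 and N5 as drawn; at them C8-N5 and N7-C2 break, C8-N1 and C2-C6 rise to double bonds, N5-N7 rises to a triple bond and C6-N1 drops to a single bond. The labelled atoms bear about as much charge, whatever its sign, at the transition state as at the reactant end of the path: within 0.10 e. Take the 8,461 steps computed alike whose labelled atoms bear about as much charge, signs aside, at the transition state, within 0.10 e: in every 100 of them acetonitrile in the conductor-like model lowers the barrier in 54, leaves it about the same in 33 and raises it in 13; this step is among the 13 with the higher barrier; in SMD acetonitrile raises this step's barrier.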